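Exam question: follow the reaction of `CC[C:6]#[N+:5][O-:3]` with `[CH:9]#[C:1]C(C)=O` from the reactant end of its path to the product end, bond by bond.

The ring in which the bonds change has five atoms: C6, N5 and O3 belong to one reactant, C1 and C9 to the other. As drawn, the reaction is `CC[C:6]#[N+:5][O-:3].CC(=O)[C:1]#[CH:9]>>CC[c:6]1[n:5][o:3][c:1](C(C)=O)[cH:9]1`. The step drawn here, read from left to right, is a 1,3-dipolar cycloaddition of a nitrile oxide to an alkyne.

In the left-hand molecule, C6 carries the ethyl group and is triple-bonded to N5. N5 bears the positive charge and is joined to O3, which bears the negative charge. In the other reactant, C1 carries the acetyl group, C9 carries a hydrogen, and C9-C1 is drawn as a triple bond. Two bonds form: C6-C9 and O3-C1. Read around the ring of the product, the atoms run C6, N5, O3, C1, C9 and back to C6. The acetyl group stands on C1, which is bonded to O3, and the ethyl group stands on C6, which is bonded to N5.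

Two matters stay open: where the transition state lies on the path, and in what order the two new bonds change. The conventions come next. Unless the sentence names something else, read every energy as electronic energy at B3LYP-D3(BJ)/def2-SVP in the gas phase and every barrier as measured from the complex of the two partners. Likewise, the bond orders are of Wiberg's kind, in the IAO basis.

Where does the transition state lie? The transition state comes at 22% of the stretch of the path in which the bonds change. The atoms to look at there are C6, C9, O3 and C1. 22% into the stretch of the path in which the bonds change, the electronic energy at B3LYP-D3(BJ)/def2-SVP in the gas phase stands at 15.7 kcal/mol above the complex of the two partners; C6-C9 is 2.15 Å long (bond order 0.29), O3-C1 is 2.48 Å long (0.15). The computed climb to this saddle point is a barrier that comes to 15.7 kcal/mol in electronic energy above the complex of the two partners at B3LYP-D3(BJ)/def2-SVP in the gas phase. Beside it stands a barrier that comes to 18.4 kcal/mol in electronic energy above the complex of the two partners at ωB97M-V/def2-TZVP//B3LYP-D3(BJ)/def2-SVP in the gas phase.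

How far have the two forming bonds come at the transition state? The two forming bonds have made 18% of their change in bond order at the transition state, on average: by that measure (under 40% early, over 60% late) it is early; where it lies on the way, in per cent of the stretch, is another measure.

And do the two new bonds change together or one after the other? Along the path O3-C1 lags behind C6-C9. In numbers, C6-C9 reaches half of its change at 40% of the stretch of the path in which the bonds change, and O3-C1 reaches half of its change at 61% of that stretch. Along the path the bonds change in one stage.

Now back to C6-C9 and O3-C1, at the other side of the stretch. 99% into the stretch of the path in which the bonds change, the electronic energy at B3LYP-D3(BJ)/def2-SVP in the gas phase stands at 60.7 kcal/mol below the complex of the two partners; C6-C9 is 1.46 Å long (bond order 1.19), O3-C1 is 1.44 Å long (1.06). At 99% of that stretch the path is not yet at its end: the energy there lies 15.5 kcal/mol above the minimum at the product end of the path. The calculation gives a -76.2 kcal/mol reaction energy in electronic energy between the minima at the two ends of the path at B3LYP-D3(BJ)/def2-SVP in the gas phase.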